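Here is today's case, and you start from the drawing: `c1ccc([N+:5](=[CH2:7])[O-:8])cc1.C[Se][CH:2]=[CH2:9]>>C[Se][C@H:2]1[CH2:7][N:5](c2ccccc2)[O:8][CH2:9]1`. Two bonds have to be made, C7-C2 and O8-C9. Nothing is drawn as broken outright, but C7-N5 drops to a single bond and C2-C9 drops to a single bond. The step drawn here, read from left to right, is a 1,3-dipolar cycloaddition of a nitrone to an alkene.

What can you read off the structures? N5 carries the phenyl ring and a positive formal charge, O8 carries a negative one, and C7 is the methylene end joined to N5. On the other partner, C2 bears the methylseleno group and C9 is the methylene end of the alkene. So C2 ends up bonded to C7, C9 ends up bonded to O8, and the product holds a ring of five atoms: C2, C7, N5, O8 and C9.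

Now to the calculation. At the saddle point the reacting atoms form a ring of five atoms, and this transition state is the endo one. That saddle point and the minima on both sides were optimised at B3LYP-D3(BJ)/def2-SVP, and each other level you meet today is a single point on those geometries.

Two questions are open. How high is the barrier at the level of the geometries? And how far does the number differ from one level to the next? The level is B3LYP-D3(BJ)/def2-SVP in the gas phase, the energies are given in electronic energy and a barrier is counted from the separated molecules, unless something else is named.

Take the first question. The optimised structures give a 5.1 kcal/mol barrier in electronic energy above the separated molecules at B3LYP-D3(BJ)/def2-SVP in the gas phase. Alongside it stands a reaction energy that comes to -36.0 kcal/mol in electronic energy between the separate, relaxed molecules of the two sides at B3LYP-D3(BJ)/def2-SVP in the gas phase.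

And the second? Begin on the same basis set: you read a 15.5 kcal/mol barrier in electronic energy above the separated molecules at B3LYP/def2-SVP//B3LYP-D3(BJ)/def2-SVP in the gas phase, and the two sides are separated by a reaction energy that comes to -26.7 kcal/mol in electronic energy between the separate, relaxed molecules of the two sides at B3LYP/def2-SVP//B3LYP-D3(BJ)/def2-SVP in the gas phase. Going from B3LYP-D3(BJ)/def2-SVP to B3LYP/def2-SVP//B3LYP-D3(BJ)/def2-SVP, in electronic energy in the gas phase, raises the barrier, counted from the separated molecules, by 10.4 kcal/mol.

Stay on that basis set once more, and you find an 8.4 kcal/mol barrier in electronic energy above the separated molecules at ωB97X-D/def2-SVP//B3LYP-D3(BJ)/def2-SVP in the gas phase, paired with a reaction energy that comes to -42.7 kcal/mol in electronic energy between the separate, relaxed molecules of the two sides at ωB97X-D/def2-SVP//B3LYP-D3(BJ)/def2-SVP in the gas phase. Going from B3LYP-D3(BJ)/def2-SVP to ωB97X-D/def2-SVP//B3LYP-D3(BJ)/def2-SVP, in electronic energy in the gas phase, raises the barrier, counted from the separated molecules, by 3.3 kcal/mol.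

Now change the basis set as well, and the same geometries yield a 12.2 kcal/mol barrier in electronic energy above the separated molecules at M06-2X/def2-TZVP//B3LYP-D3(BJ)/def2-SVP in the gas phase, next to a reaction energy that comes to -37.3 kcal/mol in electronic energy between the separate, relaxed molecules of the two sides at M06-2X/def2-TZVP//B3LYP-D3(BJ)/def2-SVP in the gas phase. Going from B3LYP-D3(BJ)/def2-SVP to M06-2X/def2-TZVP//B3LYP-D3(BJ)/def2-SVP, in electronic energy in the gas phase, raises the barrier, counted from the separated molecules, by 7.1 kcal/mol.

One level remains on that same basis set: here you have an 11.3 kcal/mol barrier in electronic energy above the separated molecules at ωB97M-V/def2-TZVP//B3LYP-D3(BJ)/def2-SVP in the gas phase, and beside it a reaction energy that comes to -38.4 kcal/mol in electronic energy between the separate, relaxed molecules of the two sides at ωB97M-V/def2-TZVP//B3LYP-D3(BJ)/def2-SVP in the gas phase. Going from B3LYP-D3(BJ)/def2-SVP to ωB97M-V/def2-TZVP//B3LYP-D3(BJ)/def2-SVP, in electronic energy in the gas phase, raises the barrier, counted from the separated molecules, by 6.2 kcal/mol.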